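`CC(=O)O[C:3]1=[CH:7][O:6][C:9]1(C)C>>CC(=O)O[C:3]([CH:7]=[O:6])=[C:9](C)C`

`C[C:9]1(C)[O:6][CH:7]=[C:3]1C(=O)C(F)(F)F>>C[C:9](C)=[C:3](C(=O)C(F)(F)F)[CH:7]=[O:6]`

The two reactions shown share their class: either one, taken from left to right as drawn, is a four-electron ring opening of a 2H-oxete.

The acetoxy member and the trifluoroacetyl member start from the same core: a four-membered ring of three carbons and one oxygen, with two methyl groups on one of the ring carbons. In that ring O6 is bonded to C7 and C9, C3 is bonded to C7 and C9, the double bond joins C3 and C7, and the two methyl groups stand on C9. On the right-hand side of each reaction the ring is open: C7 and O6 now make an aldehyde group on C3, and C9 with its methyl groups is double-bonded to C3. In both reactions O6-C9 breaks, O6-C7 rises to a double bond, C3-C9 rises to a double bond, and C7-C3 drops to a single bond. The one group that is changed stands on C3. In the acetoxy member it is an acetoxy group, bonded to C3 through its single-bonded oxygen. In the trifluoroacetyl member it is a trifluoroacetyl group, bonded to C3 through its carbonyl carbon. On both sides of each reaction that group sits directly on C3, an atom whose bonds change.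

Structures are not part of the comparison: reactants and products are those optimised at B3LYP-D3(BJ)/def2-SVP for both levels; what is compared throughout is the electronic reaction energy in the gas phase; a reaction energy is, for both members, the difference between the reactant and the product, each at its lowest located minimum, left-hand side subtracted from right-hand side; reaction energies are ranked with their signs, the more negative being the lower, and not ranked at 1.0 kcal/mol or less apart.

At B3LYP-D3(BJ)/def2-SVP, -27.5 kcal/mol is computed as the reaction energy of the acetoxy member, -13.3 kcal/mol as that of the trifluoroacetyl member, so that the acetoxy member lies 14.2 kcal/mol lower.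

The acetoxy member's reaction energy at B3LYP-D3(BJ)/def2-TZVP amounts to -29.7 kcal/mol, the trifluoroacetyl member's to -13.0 kcal/mol; the difference comes to 16.7 kcal/mol, and the lower value belongs to the acetoxy member.

Subtracting the acetoxy member's reaction energy from the trifluoroacetyl member's gives the energy of a formal exchange: the trifluoroacetyl member's reaction forwards, the acetoxy member's backwards.

The shifts from B3LYP-D3(BJ)/def2-SVP to B3LYP-D3(BJ)/def2-TZVP are -2.2 kcal/mol (the acetoxy member) and +0.3 kcal/mol (the trifluoroacetyl member); the difference reads +14.2 kcal/mol at B3LYP-D3(BJ)/def2-SVP and +16.7 kcal/mol at B3LYP-D3(BJ)/def2-TZVP and so changes by 2.5 kcal/mol.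

From 264 reactions of this class 368 pairs were formed and counted: signs aside, the median is 0.9 kcal/mol for a reaction energy's shift and 0.6 kcal/mol for a difference's change, and 1.2 kcal/mol bounds the change in eight pairs out of ten; 303 pairs can be ranked at B3LYP-D3(BJ)/def2-SVP, and at B3LYP-D3(BJ)/def2-TZVP the ranking is unchanged in 286, reversed in none and lost, as too close, in 17; this pair was itself counted.

For a pair of the class that was not counted, carry the difference at B3LYP-D3(BJ)/def2-SVP over unchanged; eight times out of ten the difference at B3LYP-D3(BJ)/def2-TZVP lies within 1.2 kcal/mol of that; the lower member stays the lower in 286 of 303 pairs that can be ranked; one reaction energy alone shifts by 0.9 kcal/mol in the median, more than the 0.6 kcal/mol of a difference but short of double; whether either level is right in itself, these counts do not say.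

The rule, applied to this pair, misses by 2.5 kcal/mol, outside the 1.2 kcal/mol allowed; at B3LYP-D3(BJ)/def2-SVP as at B3LYP-D3(BJ)/def2-TZVP, the lower reaction energy belongs to the acetoxy member.

How often such an estimate holds was counted on some computed cases of the class; for further cases it may hold less often.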